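`F[B-:9](F)([CH2:6][CH:3]=[CH2:1])[N+:7](Cc1cccnc1)=[CH2:5]`

C1-C5 has to form and C6-B9 has to break in `F[B-:9](F)([CH2:6][CH:3]=[CH2:1])[N+:7](Cc1cccnc1)=[CH2:5]>>F[B:9](F)[N:7](Cc1cccnc1)[CH2:5][CH2:1][CH:3]=[CH2:6]`. The step drawn here, read from left to right, is a transfer of the allyl group from boron to the imine carbon within the adduct of an allylborane with an imine, over a ring of six, giving an aminoborane. Notes on the reactant, atom by atom. B9 carries two fluorines, the allyl carbon C6 and N7, and it bears a formal negative charge. N7 bears the formal positive charge: it is bonded to B9, double-bonded to C5, and carries a pyridylmethyl group, whose methylene carbon links N7 to the pyridine at the position meta to the pyridine nitrogen. C5 is a methylene end with two hydrogens, bonded to N7 alone. The allyl group runs C6, C3, C1: C6 is a methylene on boron, C3 carries one hydrogen, and C1 is the terminal methylene, double-bonded to C3. This terminal carbon C1, and not C6, is the allyl carbon that ends up on C5. In the same step C1-C3 drops to a single bond, C3-C6 rises to a double bond, and N7-C5 drops to a single bond. New in the product: C6 is now the terminal methylene of an alkene, N7 carries a butenyl chain through C5, and B9 is three-coordinate, with two fluorines and N7, and with no formal charge on boron or nitrogen. At the saddle point the six atoms C1, C3, C6, B9, N7 and C5 lie as a chair. Counted from the reactant at its lowest located minimum: electronic energies, gas phase, geometries from B3LYP-D3(BJ)/def2-SVP throughout. The barrier of this step: 8.5 kcal/mol at M06-2X/def2-TZVP; 9.2 kcal/mol at ωB97M-V/def2-TZVP; the move, +0.7 kcal/mol. The class's own record, 192 steps computed alike: a median move of +0.9 kcal/mol, eight of ten from +0.5 kcal/mol to +1.2 kcal/mol: this step lies inside that span. The ωB97M-V/def2-TZVP barrier of a next step computed alike is estimated from its M06-2X/def2-TZVP barrier by adding the class's median, and 0.4 kcal/mol is the allowance: it held in eight of ten or more of these steps. If nothing is added, this step's barrier at M06-2X/def2-TZVP is 0.7 kcal/mol off the one at ωB97M-V/def2-TZVP; adding the median gives 9.4 kcal/mol and leaves 0.2 kcal/mol: within the allowance. The 192 steps counted include this step.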